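The reactant is an imine in which a terminal methylene carbon is doubly bonded to nitrogen, and the nitrogen carries an isopropyl group. The labelled reaction is `C[CH:2](C)[N:5]=[CH2:7]>>C[C-:2](C)[NH+:5]=[CH2:7]`. As drawn, the hydrogen on the central isopropyl carbon passes to the neighbouring nitrogen: C2-H2 breaks and N5-H2 forms. The product is drawn with a positive formal charge on nitrogen and a negative one on the carbon that bears the two methyl groups.

The IAO charges on the named atoms, at B3LYP-D3(BJ)/def2-SVP, in e, each at the reactant end of the path, at the transition state and at the product end: C2 0.02, 0.01, -0.01; H2 0.13, 0.28, 0.27; N5 -0.25, -0.22, -0.08; C7 -0.12, -0.31, -0.43. C7 is the methylene carbon at the outer end of the double bond to nitrogen, and the calculation shows that on the way to the transition state C7 has become more negative by 0.19 e: the largest such shift among the named atoms. C7 is no end of C2-H2; it is attached to N5, the atom next to that bond, and it stands outside the three-membered ring that C2, H2 and N5 form at the transition state. H2 is the migrating hydrogen, bonded to the isopropyl carbon on the reactant side and to nitrogen on the product side, and the largest shift toward positive charge among the named atoms on the way to the transition state is H2's: 0.15 e.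

The Wiberg bond orders (IAO basis, at B3LYP-D3(BJ)/def2-SVP) of the bonds that change, again at the reactant end of the path, the transition state and the product end: N5-H2 0.00, 0.54, 0.88; C2-H2 0.92, 0.32, 0.00; C2-N5 1.00, 1.19, 1.39; C7-N5 1.99, 1.55, 1.34. Over the bonds that form or break (N5-H2 and C2-H2), and not over those that only change their order, the synchronicity at the transition state comes to 0.97; at 1 all of them would have gone through the same share of their change in bond order. C2-H2 makes up 60% of the stretching of the two forming and breaking bonds in the transition state's imaginary mode (1585i cm-1): the largest share. For the passage of H2 across the three-membered ring the calculation gives a barrier in electronic energy above the minimum at the reactant end of the path at ωB97M-V/def2-TZVP//B3LYP-D3(BJ)/def2-SVP in the gas phase that comes to 68.2 kcal/mol.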